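Look at the reactant `N[NH:1]/[CH:8]=[CH:2]\C(N)=O` with me and read off what sits where. N1 carries a hydrogen and an amino group, and it is bonded to C8. C8 is joined by a double bond to C2, and C2 bears the primary amide group. In the product `NC(=O)[C@@H:2]1[CH-:8][N@@H+:1]1N` the three atoms N1, C8 and C2 make a small ring, N1 is drawn with a positive charge and C8 with a negative one. What has to happen? N1-C2 forms, and C8-C2 drops to a single bond. As drawn, no bond breaks.

What would you say from the structures alone? A forecaster who saw no number reasoned that the cost should lie in distorting the alkene and in closing so small a ring. It reasoned that the product, with its separated charges and nothing around to steady them, would lie high above the neutral reactant. The forecaster thought that the amide group could give no help, since the negative charge would sit on C8 and not on the carbon next to the carbonyl. The forecaster argued that the amino group on N1 should make the nitrogen a poorer nucleophile, which would add to the cost, but was probably mistaken, since an attached amino group usually makes a nitrogen more nucleophilic (the α-effect). From so costly a step it expected a transition state close to the product in shape. With only one bond forming and no proton to move, the path was expected to be one continuous rise and a short descent. The barrier, the forecaster concluded, should be high.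

Now walk along the path. Two conventions come with us: barriers are counted from the minimum at the reactant end of the path; unless something else is named they are given in electronic energy, in the gas phase, at B3LYP-D3(BJ)/def2-SVP, and the bond orders are of Wiberg's kind, in the IAO basis. Keep your eye on the gap between N1 and C2. In the calculation, 23% into the stretch of the path in which the bonds change, the electronic energy at B3LYP-D3(BJ)/def2-SVP in the gas phase stands at 69.2 kcal/mol above the minimum at the reactant end of the path; N1-C2 is 2.03 Å long (bond order 0.25). Where does the top of the path lie? On that stretch, the transition state comes at 65% of the stretch of the path in which the bonds change. Regarding its position, the blind forecast that the transition state would be late holds: judged by how far the bond changes have come, the transition state is late. How high is it there? The computed path has a barrier of 84.7 kcal/mol in electronic energy above the minimum at the reactant end of the path at B3LYP-D3(BJ)/def2-SVP in the gas phase, and the second method on the same geometries yields a barrier of 85.0 kcal/mol in electronic energy above the minimum at the reactant end of the path at ωB97M-V/def2-TZVP//B3LYP-D3(BJ)/def2-SVP in the gas phase. For the height, the blind forecast of 55.0 kcal/mol for the barrier in electronic energy above the minimum at the reactant end of the path at B3LYP-D3(BJ)/def2-SVP in the gas phase lies 29.7 kcal/mol under the calculated value. Next, look at the ring near the product end, with the same two atoms in view: 97% into the stretch of the path in which the bonds change, the electronic energy at B3LYP-D3(BJ)/def2-SVP in the gas phase stands at 79.2 kcal/mol above the minimum at the reactant end of the path; N1-C2 is 1.55 Å long (bond order 0.83). The blind forecast that the path would run in one stage holds: the path runs in one stage.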